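The step as drawn: `C[N:3]1O[C@@H:5]1[O:9][CH3:4]>>C[N:3](O[CH:5]=[O:9])[CH3:4]`.

This step is classed by the bonds that change in it: a carbon-nitrogen bond forms, a carbon-nitrogen bond breaks, a carbon-oxygen bond breaks and a carbon-oxygen single bond becomes a double bond; the other members are steps that start from one molecule, taken from two public data sets and computed anew, that share this pattern. In the steps of one class the same bonds change and the same ones share an atom; the members have at most 10 non-hydrogen atoms.

C4-N3 has to be made, and C4-O9 and C5-N3 have to be broken. C5-O9 rises to a double bond. The reactant is an oxaziridine, a three-membered ring of N3, C5 and an unlabelled oxygen, with that oxygen bonded to both of the other ring atoms. N3 carries one methyl group beyond its two ring bonds. C5 carries one hydrogen and a methoxy group, whose oxygen is O9 and whose methyl carbon is C4, and it is a stereocentre as drawn. Neither molecule has a formal charge. This is a rearrangement of one molecule: nothing enters and nothing leaves. At the saddle point the reacting atoms C4, N3, C5 and O9 form a ring of four atoms. The product is an open-chain formate ester. New in it are the methyl group C4 on N3, which now bears two methyl groups, and the carbonyl at C5, which bears hydrogen and the double-bonded O9, with the former ring oxygen now the ester oxygen leading to N3.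

Geometries from B3LYP-D3(BJ)/def2-SVP; on them electronic energies in the gas phase, barriers from the minimum at the reactant end of the path. From M06-2X/def2-TZVP to ωB97M-V/def2-TZVP this step's barrier goes from 73.9 kcal/mol to 69.5 kcal/mol: by -4.4 kcal/mol. Its class, 128 steps computed alike, has a median of -2.5 kcal/mol for that change, with eight of ten from -3.8 kcal/mol to -1.5 kcal/mol: this step lies under the lower end of that span. To estimate the barrier at ωB97M-V/def2-TZVP of a next step computed alike, take its barrier at M06-2X/def2-TZVP, add the median of the class and keep 1.3 kcal/mol as allowance; eight of ten or more of the counted steps lay inside. 4.4 kcal/mol is this step's miss with nothing added, 1.9 kcal/mol its miss with the median added (73.9 kcal/mol gives 71.4 kcal/mol, against 69.5 kcal/mol at ωB97M-V/def2-TZVP); the second is outside the allowance. This step belongs to the 128 steps counted.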